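How does this step run, starting from the two molecules, and how far does its barrier differ from one setting to the next?

Start from the drawing: `C[C:9](C)=[C:6]=O.BrC=[C:4]=[O:7]>>C[C:9]1(C)[C:6](=O)[O:7]/[C:4]1=C\Br`. On the left are two molecules of one family, each a chain of carbon, carbon and oxygen joined by two double bonds. In one, C9 carries two methyl groups and is doubly bonded to C6, and C6 is doubly bonded to an oxygen that bears no label. In the other, C4 is doubly bonded to O7, and on its far side C4 is doubly bonded to a carbon that carries a bromine and a hydrogen. So the two methyl groups sit directly on the reacting carbon C9, while the bromine sits one atom away from the reacting carbon C4. C6 carries nothing but its oxygen, and O7 has C4 as its only neighbour.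

Now read the right-hand side. The product holds a four-membered ring of three carbons and one oxygen. Walking round that ring from C9, we meet C6, then O7, then C4, and C4 closes back onto C9. C9 keeps both methyl groups. C6 keeps its double bond to the unlabelled oxygen, and C4 keeps its double bond to the bromine-bearing carbon, which stands outside the ring.

Count the changes. C9-C4 forms, joining the dimethyl carbon to the middle carbon of the bromine-bearing molecule. C6-O7 forms, joining the middle carbon of the dimethyl molecule to the oxygen of its partner. C9-C6 drops to a single bond, and C4-O7 drops to a single bond. Every atom of both molecules is still present in the product, and nothing leaves. What remains to ask is how high the saddle point between these two ends of the step stands.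

Each number in a solvent rests on single points at the gas-phase geometries, in electronic energy at B3LYP-D3(BJ)/def2-SVP, and is set against the gas phase; the barrier is counted from the complex of the two partners; up to 0.5 kcal/mol counts as about the same. For this step the calculation gives a barrier of 14.6 kcal/mol in the gas phase. In the conductor-like model acetonitrile lowers the barrier by 9.1 kcal/mol and toluene lowers it by 4.8 kcal/mol. In SMD acetonitrile lowers the barrier by 8.7 kcal/mol and toluene lowers it by 3.7 kcal/mol. For toluene SMD leaves the barrier 1.1 kcal/mol above the conductor-like model's, the larger of the two gaps between the models. The charges are IAO charges. The labelled atoms are, as drawn, C9 and C6 of the dimethyl molecule and C4 and O7 of the bromine-bearing one: C9-C4 and C6-O7 are the new bonds, C9-C6 drops to a single bond, and C4-O7 drops to a single bond. The labelled atoms bear 0.11 e more charge, whatever its sign, at the transition state than at the reactant end of the path. Take 100 steps computed alike whose labelled atoms bear over 0.10 e more charge, signs aside, at the transition state: acetonitrile in the conductor-like model lowers the barrier in 64 of them, leaves it about the same in 20 and raises it in 16; this step is among the 64 with the lower barrier; in SMD acetonitrile lowers this step's barrier.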